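Start with the ether `[CH2:9]=[CH:1][CH2:6][O:8][c:10]1cc[c:11](SC)[cH:2][cH:7]1` as drawn. O8 links ring carbon C10 to the allyl methylene C6, which is followed by C1 and the terminal methylene C9. Next to C10 sits C7, a ring carbon that bears only a hydrogen. The methylthio group is on C11, across the ring from C10. In the product `[CH2:6]=[CH:1][CH2:9][C@@H:7]1[CH:2]=[C:11](SC)C=C[C:10]1=[O:8]` the allyl chain hangs on C7 through C9, and C10 carries a carbonyl oxygen. On the way C7-C9 forms and O8-C6 breaks. Six of the labelled atoms make up the ring at the transition state, and its shape is a boat.

From the structures alone, the forecaster reasoned that a boat should cost something beyond a chair because of eclipsing across the two changing bonds. It thought that a sulfur lone pair feeding into the ring would steady the transition state and would trim the barrier somewhat. The forecaster saw no added cost from the bare allyl chain. For the reaction energy, the forecaster argued that the ring would give up its special stabilisation, and that the new carbonyl would pay back a good part of this. The dienone was expected to lie somewhat above the ether.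

Now to the energies, with the convention stated once: unless something else is named, an energy here is an electronic energy at ωB97M-V/def2-TZVP on geometries from B3LYP-D3(BJ)/def2-SVP in the gas phase, and a barrier is counted from the reactant at its lowest located minimum. For this saddle point the calculation gives a 44.4 kcal/mol barrier in electronic energy above the reactant at its lowest located minimum at ωB97M-V/def2-TZVP//B3LYP-D3(BJ)/def2-SVP in the gas phase. On the height of the climb, the blind forecast of 38.0 kcal/mol for the barrier in electronic energy above the reactant at its lowest located minimum at ωB97M-V/def2-TZVP//B3LYP-D3(BJ)/def2-SVP in the gas phase came out 6.4 kcal/mol too low. The two sides of the step are separated by a reaction energy of 9.2 kcal/mol in electronic energy between the separate, relaxed molecules of the two sides at ωB97M-V/def2-TZVP//B3LYP-D3(BJ)/def2-SVP in the gas phase. The blind forecast of 8.0 kcal/mol for the reaction energy in electronic energy between the separate, relaxed molecules of the two sides at ωB97M-V/def2-TZVP//B3LYP-D3(BJ)/def2-SVP in the gas phase came out 1.2 kcal/mol too low, which counts as a hit.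

The starting point of the count can also be moved. Following the path back from the saddle point leads to a minimum of its own, and from there one finds a 43.8 kcal/mol barrier in electronic energy above the minimum at the reactant end of the path at ωB97M-V/def2-TZVP//B3LYP-D3(BJ)/def2-SVP in the gas phase.

What remains is the choice of level on the same geometries. Side by side, the barrier in electronic energy above the reactant at its lowest located minimum in the gas phase, always with the saddle point and the minima on both sides as optimised at B3LYP-D3(BJ)/def2-SVP, comes to 36.8 kcal/mol at B3LYP-D3(BJ)/def2-SVP, 38.4 kcal/mol at B3LYP/6-31G(d), 45.8 kcal/mol at M06-2X/def2-TZVP, 38.9 kcal/mol at PBE0-D3(BJ)/def2-TZVP and 44.4 kcal/mol at ωB97M-V/def2-TZVP. Each can be read against the geometry's own level. Set against B3LYP-D3(BJ)/def2-SVP, B3LYP/6-31G(d)//B3LYP-D3(BJ)/def2-SVP raises the barrier, counted from the reactant at its lowest located minimum, by 1.6 kcal/mol, both in electronic energy in the gas phase. Set against B3LYP-D3(BJ)/def2-SVP, PBE0-D3(BJ)/def2-TZVP//B3LYP-D3(BJ)/def2-SVP raises the barrier, counted from the reactant at its lowest located minimum, by 2.1 kcal/mol, both in electronic energy in the gas phase. Set against B3LYP-D3(BJ)/def2-SVP, M06-2X/def2-TZVP//B3LYP-D3(BJ)/def2-SVP raises the barrier, counted from the reactant at its lowest located minimum, by 9.0 kcal/mol, both in electronic energy in the gas phase.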